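A: Take the two steps as drawn. The 4-cyanophenyl member runs `C[C-:7]([CH:5]=[CH2:3])[N+:2](c1ccc(C#N)cc1)=[CH2:8]>>C[C:7]1=[CH:5][CH2:3][CH2:8][N:2]1c1ccc(C#N)cc1`, and the (trimethylsilyl)methyl member runs `C[Si](C)(C)C[N+:2]([C-:7](C)[CH:5]=[CH2:3])=[CH2:8]>>C[Si](C)(C)C[N:2]1[C:7](C)=[CH:5][CH2:3][CH2:8]1`.

B: What differs, and what sits on the reacting atoms?

A: Only the group on N2. In the 4-cyanophenyl member a benzene ring is bonded directly to N2, with the cyano group at the position opposite. In the (trimethylsilyl)methyl member a methylene carbon stands between N2 and the silicon atom, which carries three methyl groups. The rest is common to both: C7 carries a methyl group and the vinyl unit C5-C3, and C8 is a methylene end on N2.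

B: Which bonds change?

A: C8-C3 forms, and a ring closes. N2-C8 drops to a single bond, C5-C3 drops to a single bond, and C7-C5 rises to a double bond. The product ring has five atoms.

B: So where does the varied group stand relative to all that?

A: On N2, which has the same three neighbours in reactant and product. C8, one end of the new bond, is bonded to N2, so the group stands next to an atom that gains a bond.

B: Then the open questions. What does that group do to the barrier? What does it do at the transition state? And where does each step end?

A: The barrier comes from the calculation. Unless the sentence names something else, read every energy as electronic energy at ωB97M-V/def2-TZVP on geometries from B3LYP-D3(BJ)/def2-SVP in the gas phase and every barrier as measured from the reactant at its lowest located minimum. In the calculation, from the (trimethylsilyl)methyl member to the 4-cyanophenyl member the barrier in electronic energy above the reactant at its lowest located minimum at ωB97M-V/def2-TZVP//B3LYP-D3(BJ)/def2-SVP in the gas phase goes down by 1.9 kcal/mol, from 11.3 kcal/mol to 9.4 kcal/mol.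

B: Now the transition states. How do you count bonding there?

A: The bond orders are of Wiberg's kind, in the IAO basis, at B3LYP-D3(BJ)/def2-SVP.

B: Then take the new bond, the one that starts at the atom next to the varied group. What has C8-C3 done at each saddle point?

A: The share of its change in bond order that C8-C3 has made at the transition state of the (trimethylsilyl)methyl member, 30%, and that at the transition state of the 4-cyanophenyl member, 26%, are about the same.

B: And the position of each transition state along its path?

A: The transition state is early in both members.

B: Where does each step end?

A: Each step ends in the ring drawn at the start. Set side by side, the reaction energy in electronic energy between the reactant and the product, each at its lowest located minimum at ωB97M-V/def2-TZVP//B3LYP-D3(BJ)/def2-SVP in the gas phase for the (trimethylsilyl)methyl member, -43.5 kcal/mol, is higher than that for the 4-cyanophenyl member, -50.1 kcal/mol.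

B: What do the barriers look like from the method that gave the geometries?

A: With that method, the barrier in electronic energy above the reactant at its lowest located minimum at B3LYP-D3(BJ)/def2-SVP in the gas phase for the (trimethylsilyl)methyl member, 12.9 kcal/mol, is higher than that for the 4-cyanophenyl member, 10.5 kcal/mol.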